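In `C=[CH:7][C:2]#[C:3][NH2:9]` the amino group N9 sits on C3, one end of the triple bond. The other end, C2, is joined to C7, a vinyl carbon that carries H7 and is doubly bonded to a terminal methylene group.

What has to happen to reach `C=[C:7]=[CH:2][C-:3]=[NH2+:9]`? H7 moves from C7 to its neighbour C2. C7-H7 breaks and C2-H7 forms. In the drawn structures C7-C2 rises to a double bond, so C7 ends up as the middle carbon of an allene unit. C3-C2 goes from triple to single as drawn, C3 takes a formal negative charge, and N9-C3 rises to a double bond with a formal positive charge on nitrogen.

What does the saddle point look like? H7, C7 and C2 form a three-membered ring there, while N9-C3 changes outside that ring. The saddle point and the minima on both sides of it were optimised at B3LYP-D3(BJ)/def2-SVP; every other level is a single point on those structures.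

How high is the barrier for this hydrogen shift, and how far does the number depend on the level that is asked? One convention comes before any energy: barriers are counted from the minimum at the reactant end of the path; unless something else is named they are given in electronic energy, in the gas phase, at B3LYP-D3(BJ)/def2-SVP.

For the barriers, keeping the structures of the saddle point and of the minima on both sides as B3LYP-D3(BJ)/def2-SVP gave them, the barrier in electronic energy above the minimum at the reactant end of the path in the gas phase is 67.2 kcal/mol at B3LYP-D3(BJ)/def2-SVP, 67.2 kcal/mol at B3LYP/def2-SVP and 69.5 kcal/mol at ωB97M-V/def2-TZVP.

What does the product cost against the reactant? The geometry's own level yields a reaction energy in electronic energy between the minima at the two ends of the path at B3LYP-D3(BJ)/def2-SVP in the gas phase that comes to 26.3 kcal/mol. The calculation with the dispersion term left out has a reaction energy in electronic energy between the minima at the two ends of the path at B3LYP/def2-SVP//B3LYP-D3(BJ)/def2-SVP in the gas phase that comes to 26.6 kcal/mol. The third level returns a reaction energy in electronic energy between the minima at the two ends of the path at ωB97M-V/def2-TZVP//B3LYP-D3(BJ)/def2-SVP in the gas phase that comes to 23.8 kcal/mol.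

What remains is the shift of the barrier against the geometry's own level, in the same order of levels. For the second level, set against B3LYP-D3(BJ)/def2-SVP, B3LYP/def2-SVP//B3LYP-D3(BJ)/def2-SVP moves the barrier, counted from the minimum at the reactant end of the path, by 0.0 kcal/mol, which counts as about the same, both in electronic energy in the gas phase. For the third, set against B3LYP-D3(BJ)/def2-SVP, ωB97M-V/def2-TZVP//B3LYP-D3(BJ)/def2-SVP raises the barrier, counted from the minimum at the reactant end of the path, by 2.4 kcal/mol, both in electronic energy in the gas phase.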